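Given `O(c1cc(cc(c1OC)OC)Cc1[c:4]([Cl:7])nc(N)nc1N)C.C[S-:2]>>c1(n[c:4](c(Cc2cc(c(c(OC)c2)OC)OC)c(n1)N)[S:2]C)N.[Cl-:7]`, the forecaster reasoned that both ring nitrogens could take up negative charge and so activate C4. The step is an attack of an anion at a halogen-bearing aromatic carbon. The forecaster argued that the two amino groups would largely cancel this activation by filling the same positions that must accept charge. It judged the methanethiolate a stabilised nucleophile of moderate reactivity, and it thought chloride a leaving group of moderate ability in this setting. The forecaster pictured a single displacement with no persistent addition intermediate. In the gas phase the bare thiolate should bind to the amino hydrogens or to other polarised hydrogens, and that binding should stabilise the partners. Part of that stabilisation should be lost when sulfur moves to the ring carbon, and that loss should raise the barrier. The forecaster concluded that this loss and the deactivating amino groups would push the barrier above that of an activated ring lacking those groups. For the geometry, the forecaster reasoned that a deactivated ring would require a fairly advanced and balanced transition state. C4-Cl7 should be clearly stretched beyond its usual length, and C4-S2 should be somewhat longer than in the product.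

OrbMol v2 (a neural network potential) supplied both energies and geometries. The measure is gas-phase electronic energy, from the complex of both partners. The calculation gives a 6.8 kcal/mol barrier. The blind forecast of 23.0 kcal/mol for the barrier lies 16.2 kcal/mol over the calculated value. The step also carries a -46.5 kcal/mol reaction energy between the two end minima, with the products still together as one complex. Turning to the bonds, GFN2-xTB yielded both the charges and the Wiberg bond orders. The substrate has C4-Cl7 measuring 1.74 Å at the path's start. Against this stands a C4-Cl7 distance of 1.80 Å at the saddle point. The forecast of 2.15 Å for C4-Cl7 is 0.35 Å longer than the calculated value. That bond carries a bond order of 0.88 for C4-Cl7. The sulfur partner shows a bond order of 0.37 for C4-S2. For the bond to sulfur, the calculation gives C4-S2 measuring 1.78 Å at the product end and a C4-S2 distance of 2.42 Å at the transition state. The forecast of 2.12 Å for C4-S2 is 0.30 Å shorter than the calculated value. The start is one located arrangement of the partners, in one conformer, which need not be the lowest. The potential was fitted to ωB97M-V with def2-TZVPD. A fit to DFT on related steps lowered the energy of the saddle point by three tenths of a kcal/mol.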